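`C[C@@H:3]1[N:4]=[N:9][CH2:1][CH:6]=[C:7]1C(F)(F)F>>C/[CH:3]=[C:7](\C(F)(F)F)[CH:6]=[CH2:1].[N:4]#[N:9]`

`C[C@@H:3]1[N:4]=[N:9][CH2:1][CH:6]=[C:7]1Cl>>C/[CH:3]=[C:7](\Cl)[CH:6]=[CH2:1].[N:4]#[N:9]`

The pair shown is made of two reactions of a single class: from left to right as drawn, a retro-Diels-Alder loss of dinitrogen from a 3,6-dihydropyridazine to a diene each time.

The single change between the two structures is the group on C7: the trifluoromethyl member carries a trifluoromethyl group there, the chloro member a chloro group. On the left of each reaction stands one molecule, a six-membered ring with two nitrogen atoms side by side. On the right stand two molecules, an open-chain diene and dinitrogen. The same bonds change in both members. C3-N4 and C1-N9 are gone on the right, and the ring is open. N4 and N9 make up the dinitrogen, with a triple bond N4-N9 where the left-hand side has a double bond. C3-C7 and C6-C1 are single on the left and double on the right, while C7-C6 is double on the left and single on the right. The diene chain runs C3, C7, C6, C1. The changed group sits on C7, an atom of both C3-C7 and C7-C6. On the left-hand side, C7 is next to C3, the carbon of C3-N4, and C6 stands between C7 and C1, the carbon of C1-N9. On the right-hand side, the group sits on C7, an inner carbon of the diene, between the double bond C3-C7 and the single bond C7-C6.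

For both members the reaction energy is taken between the separate, relaxed molecules of the two sides, right-hand side less left-hand side; gas phase and electronic energy are common to the four reaction energies; the four numbers rest on the structures optimised at B3LYP-D3(BJ)/def2-SVP; two reaction energies within 1.0 kcal/mol of each other are too close to call; otherwise the more negative one is named as the lower.

The trifluoromethyl member has a reaction energy of -32.6 kcal/mol at B3LYP/def2-SVP, the chloro member one of -38.4 kcal/mol, so that the chloro member lies 5.8 kcal/mol lower.

At B3LYP-D3(BJ)/def2-SVP, -28.1 kcal/mol is computed as the reaction energy of the trifluoromethyl member, -33.9 kcal/mol as that of the chloro member, so that the chloro member lies 5.8 kcal/mol lower.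

The difference, the chloro member's reaction energy less the trifluoromethyl member's, is what a formal exchange would cost or give: the chloro member's reaction forwards together with the trifluoromethyl member's backwards.

The step from B3LYP/def2-SVP to B3LYP-D3(BJ)/def2-SVP changes the reaction energy of the trifluoromethyl member by +4.5 kcal/mol and that of the chloro member by +4.5 kcal/mol: the difference stays at -5.8 kcal/mol, the same to the tenth.

For this class the count runs over 315 pairs, which draw on 253 reactions: a reaction energy shifts by 4.3 kcal/mol in the median, a difference by 0.4 kcal/mol (sizes only); eight in ten differences change by 0.9 kcal/mol at most; for the 237 pairs that can be ranked at B3LYP/def2-SVP, the ranking at B3LYP-D3(BJ)/def2-SVP is the same in 217, reversed in none and too close to call in 20; this pair is part of that count.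

In the case of one more pair from this class, no correction is applied: the difference at B3LYP/def2-SVP is taken over at B3LYP-D3(BJ)/def2-SVP, and eight times out of ten that misses by 0.9 kcal/mol or less; of the 237 ranked pairs the ranking survives in 217; the 0.4 kcal/mol of a difference compares with 4.3 kcal/mol for a reaction energy on its own: at least double; the counts compare one setting with the other and give no verdict on either level.

The rule holds exactly here: the difference is the same to the tenth at both settings; at B3LYP/def2-SVP as at B3LYP-D3(BJ)/def2-SVP, the lower reaction energy belongs to the chloro member.

How often such an estimate holds was counted on some computed cases of the class; for further cases it may hold less often.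

With the geometries unchanged, a better level, ωB97M-V/def2-TZVP, gives reaction energies of -33.2 kcal/mol for the trifluoromethyl member and -38.3 kcal/mol for the chloro member.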